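On the drawing `COc1cccc([C:7]2=[CH:2][CH2:4][S:3](=O)(=O)[C@@H:9]2C)c1>>COc1cccc(/[C:7]([CH:2]=[CH2:4])=[CH:9]\C)c1.O=[S:3]=O`, a methyl group and one hydrogen sit on C9, the stereogenic carbon next to S3, and S3 itself carries two oxygens. C4, on the other side of S3, is a methylene carbon with two hydrogens. C7, next to C9, bears an aryl ring with a methoxy group meta to the point of attachment, and C2, its partner in the ring double bond, bears one hydrogen. The reactant's central ring is a five-membered ring of one sulfur and four carbons, with one carbon-carbon double bond. In the reaction the sulfur is cut out of that ring: C4-S3 and C9-S3 break in the same step, and S3 leaves with its two oxygens as sulfur dioxide. The carbon skeleton rearranges its double bonds: C4-C2 rises to a double bond, C7-C9 rises to a double bond, and C2-C7 drops to a single bond. The product is an open-chain diene in which C4 ends as a terminal methylene and C9 bears its methyl group and one hydrogen, with that methyl group drawn on the same side of the new C7-C9 double bond as the aryl ring on C7.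

For this reaction's class there is a card (the numbers of one class's reactions, counted together), made from 34 reactions that we computed ourselves; as drawn, each is a cheletropic loss of sulfur dioxide from a 3-sulfolene to a diene; all of them start from a 2-methyl-3-sulfolene with a group at position 3, or a 2-phenyl-3-sulfolene with a group at position 3 or 4; the card takes, of each reaction, the path that forms the new stereogenic double bond in the (Z) form. The level is ωB97M-V/def2-TZVP//B3LYP-D3(BJ)/def2-SVP in the gas phase, the energies are electronic, and a barrier counts from the minimum at the reactant end of the path. On the card the middle eight tenths of the barriers run from 31.9 kcal/mol to 37.2 kcal/mol, around a median of 33.0 kcal/mol. The card's test on itself: each member is left out in turn and given the median of the others; the mean absolute error is 1.5 kcal/mol, and 74% of the estimates lie within two kcal/mol. The other members' median gives this reaction 32.9 kcal/mol. Computed, this reaction's barrier comes to 33.0 kcal/mol. Of the card's barriers eight in ten fill a range, and this one lies inside it. At 0.1 kcal/mol too low, the estimate's miss is smaller than the card's mean error of 1.5 kcal/mol. The two breaking bonds go by length on the card: the shorter of each reaction with the shorter ones, the longer with the longer; at the saddle point, in eight of ten of the card's reactions the shorter breaking bond (C9-S3 here) measures between 2.17 Å and 2.29 Å; the card's estimate is 2.21 Å, the calculated length 2.20 Å; in eight of ten of the card's reactions the longer breaking bond (C4-S3 here) measures between 2.36 Å and 2.52 Å; the card's estimate is 2.41 Å, the calculated length 2.38 Å.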